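How high is the barrier of this step, and how far does that number depend on the level of theory?

Let us begin by writing the step down: `C[C:8](=[C:5](\C)N)/[C:3](C)=[N:6]/N>>C[C:8]1=[C:3](C)[N:6](N)[C:5]1(C)N`. One bond has to be made, C5-N6, and no bond breaks outright. Three bonds change their order instead. C8-C5 drops to a single bond, C3-C8 rises to a double bond, and C3-N6 drops to a single bond. Look at how the atoms are linked in the reactant: C5 is joined to C8, C8 to C3, and C3 to N6. The chain is already in place, so C5-N6 closes a four-membered ring. C3 and C8 each carry a methyl group, C5 carries a methyl group and an amino group, and N6 carries an amino group. These substituents stay where they are through the step.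

At the saddle point, the reacting atoms form a ring of four atoms. The saddle point and the minima on both sides were optimised at B3LYP-D3(BJ)/def2-SVP, and every other level is a single point on those geometries. That leaves three questions for us. How high is the barrier at the geometry's own level? What does each of the other levels give? And by how much does each one differ from the geometry's own level?

What follows is electronic energy at B3LYP-D3(BJ)/def2-SVP in the gas phase wherever nothing else is named, with each barrier counted from the minimum at the reactant end of the path. For this step the calculation finds a barrier of 41.1 kcal/mol in electronic energy above the minimum at the reactant end of the path at B3LYP-D3(BJ)/def2-SVP in the gas phase. Now for the other levels. The first single point yields a barrier of 41.3 kcal/mol in electronic energy above the minimum at the reactant end of the path at B3LYP/def2-SVP//B3LYP-D3(BJ)/def2-SVP in the gas phase. The second yields a barrier of 42.9 kcal/mol in electronic energy above the minimum at the reactant end of the path at M06-2X/def2-TZVP//B3LYP-D3(BJ)/def2-SVP in the gas phase. The third yields a barrier of 41.0 kcal/mol in electronic energy above the minimum at the reactant end of the path at ωB97M-V/def2-TZVP//B3LYP-D3(BJ)/def2-SVP in the gas phase.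

Now the reaction energies, taken in the same order. The step has a reaction energy of 22.7 kcal/mol in electronic energy between the minima at the two ends of the path at B3LYP-D3(BJ)/def2-SVP in the gas phase. Next comes a reaction energy of 22.4 kcal/mol in electronic energy between the minima at the two ends of the path at B3LYP/def2-SVP//B3LYP-D3(BJ)/def2-SVP in the gas phase. Then comes a reaction energy of 18.9 kcal/mol in electronic energy between the minima at the two ends of the path at M06-2X/def2-TZVP//B3LYP-D3(BJ)/def2-SVP in the gas phase. The fourth entry is a reaction energy of 17.1 kcal/mol in electronic energy between the minima at the two ends of the path at ωB97M-V/def2-TZVP//B3LYP-D3(BJ)/def2-SVP in the gas phase.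

That brings us back to your question about the barrier, and to the shifts, again in the same order. Set against B3LYP-D3(BJ)/def2-SVP, B3LYP/def2-SVP//B3LYP-D3(BJ)/def2-SVP moves the barrier, counted from the minimum at the reactant end of the path, by 0.2 kcal/mol, which counts as about the same, both in electronic energy in the gas phase. Next, set against B3LYP-D3(BJ)/def2-SVP, M06-2X/def2-TZVP//B3LYP-D3(BJ)/def2-SVP raises the barrier, counted from the minimum at the reactant end of the path, by 1.8 kcal/mol, both in electronic energy in the gas phase. Finally, set against B3LYP-D3(BJ)/def2-SVP, ωB97M-V/def2-TZVP//B3LYP-D3(BJ)/def2-SVP moves the barrier, counted from the minimum at the reactant end of the path, by 0.2 kcal/mol, which counts as about the same, both in electronic energy in the gas phase.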